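In `[CH:1]#[N+:5][CH2-:2].C[N:7](C)/[CH:6]=[CH:3]/C=O>>C[N:7](C)[C@H:6]1[CH2:2][N:5]=[CH:1][C@@H:3]1C=O`, C1-C3 and C2-C6 have to be made, and nothing has to be broken. The step drawn here, read from left to right, is a 1,3-dipolar cycloaddition of a nitrile ylide to an alkene.

Start with the ylide, `[CH:1]#[N+:5][CH2-:2]`, a chain of three heavy atoms. C1 carries one hydrogen and a triple bond to N5. N5 sits in the middle with the formal plus charge. C2 is a methylene end with the formal minus charge. So both ends of the chain are carbons, and each end needs a new partner.

The other molecule, `C[N:7](C)/[CH:6]=[CH:3]/C=O`, has its double bond between C3 and C6, drawn as the trans alkene. C6 carries one hydrogen and the dimethylamino group, attached through N7. C3 carries one hydrogen and the formyl group. N7 and the formyl group take no new bond: each group stays on its own carbon.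

The pairing as drawn: C1 joins C3, the carbon with the formyl group, and C2 joins C6, the carbon with the dimethylamino group. In the same step, C3-C6 drops to a single bond.

What is new in `C[N:7](C)[C@H:6]1[CH2:2][N:5]=[CH:1][C@@H:3]1C=O` is a five-membered ring of C1, C3, C6, C2 and N5, a cyclic imine with no formal charges left. The triple bond at C1 is now a carbon-nitrogen double bond inside that ring. C3 and C6 are neighbouring stereocentres, each with its configuration drawn.

Both barriers are electronic energies in the gas phase, counted from the separated molecules, on geometries from B3LYP-D3(BJ)/def2-SVP. +1.3 kcal/mol: by so much this step's barrier moves from B3LYP-D3(BJ)/def2-SVP, 8.4 kcal/mol, to B3LYP-D3(BJ)/def2-TZVP, 9.7 kcal/mol. Eight of ten of the 104 steps of its class computed alike show a move between +1.4 kcal/mol and +2.2 kcal/mol, with a median of +1.8 kcal/mol: this step lies under the lower end of that span. The barrier at B3LYP-D3(BJ)/def2-SVP with the class's median added came within 0.4 kcal/mol of the barrier at B3LYP-D3(BJ)/def2-TZVP in eight of ten or more of these steps: allow for as much on a next step of the class. For this step the sum is 10.2 kcal/mol and the barrier at B3LYP-D3(BJ)/def2-TZVP 9.7 kcal/mol: 0.5 kcal/mol apart, outside the allowance; without the median added the miss is 1.3 kcal/mol; this step is itself among the 104 steps counted.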